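An aryl ketone and an iridium hydride complex make up this step: `CCc1noc(-c2cc([C:3](C)=[O:6])cs2)n1.[IrH+:1]<-1<-2<-3<-45(<-[c]6(C)[c]1([c]4(C)[c-]2(C)[c]36C)C)<-[NH2:7]CC[N:5]5S(=O)(C)=O>>CCc1noc(-c2cc([C@H:3](C)[OH:6])cs2)n1.[Ir+:1]1<-2<-3<-4<-5(<-[c]6(C)[c]2([c]3(C)[c]4(C)[c-]65C)C)[N:5](S(=O)(C)=O)CC[NH:7]1`. From the far end of the ketone, an ethyl group sits on an oxadiazole ring, that ring carries a thiophene ring, and the thiophene bears an acetyl group whose carbonyl carbon C3 holds O6 and a methyl group. The walk then reaches Ir1 in the partner, which carries the hydride H1 and the nitrogens N7 and N5, with the proton H7 on N7. The ligands on Ir1 at the start include pentamethylcyclopentadienyl and a mesylated ethylenediamine. The charges drawn on the metal and on its ring cancel, and the complex is neutral. What happens here is the reduction of a carbonyl group by an iridium hydride and the amine bound beside it. As drawn, C3-H1 and O6-H7 form, and Ir1-H1 and N7-H7 break. The source of both energies and geometries is the neural network potential OrbMol v2. At the start and at the end the two molecules form one complex.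

The forecaster saw the drawing, the kind of step, the method and a note on the starting form, and no number. The forecaster took the pentamethylcyclopentadienyl ring for a strong donor that left H1 rich and ready to go, and it judged H7 fairly acidic on its coordinated amine, able to hold O6 by a hydrogen bond and thereby to sink the start a little. It read C3 as fairly electrophilic, with the electron-poor oxadiazole acting through the thiophene and the methyl and aryl groups adding some crowding. It pictured a concerted but asynchronous cyclic transfer, with the hydride moving first and the proton following late, drawn along by the growing charge on O6. With nothing around the complex to carry separated charge, it let the hydrogen bond do that work and settled on a modest barrier. It saw the product as an unsaturated amido complex, supported by donation from nitrogen to metal, with the alcohol probably still held by a hydrogen bond. Losing the strong metal-hydride bond and the conjugation of the aryl ketone seemed to outweigh the new carbon-hydrogen and oxygen-hydrogen bonds, which pointed to a mildly uphill step. At the saddle point it pictured the metal-hydride bond only modestly stretched and C3-H1 still long.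

The calculation begins with the geometry. The hydride still bridges metal and carbon at the transition state, nearer to carbon, while the proton is on the move. C3-H1 is 1.24 Å in the transition state and 1.10 Å in the second minimum. The guess for C3-H1 at the saddle point, 1.55 Å, proved 0.31 Å too long. Ir1-H1 is 1.60 Å in the first minimum and 1.89 Å at the saddle. The guess of 1.72 Å for Ir1-H1 at the transition state lay 0.17 Å too short. At the nitrogen end, N7-H7 runs from 1.02 Å in the first minimum to 1.17 Å in the transition structure. O6-H7 is 0.98 Å in the second minimum. No length is given for O6-H7 in the transition structure, where the method is less sure. In the carbonyl unit, O6-C3 is 1.22 Å in the first minimum, 1.32 Å at the saddle and 1.42 Å in the second minimum. Around the metal, in the first minimum Ir1-N7 is 2.14 Å, at the saddle point 2.09 Å, in the second minimum 1.98 Å. Ir1-N5 passes from 2.14 Å through 2.08 Å at the saddle to 2.01 Å. Two angles complete the picture. The angle Ir1-H1-C3 is 154° in the transition structure. The angle N7-H7-O6 measures 166° in the transition state.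

OrbMol v2 imitates ωB97M-V/def2-TZVPD; a small network trained at that level on similar steps corrected its electronic energies. Zero-point energy is not part of the electronic energies, while a hydrogen moves in this step. Gas-phase electronic energy is meant, measured from the starting minimum. The path crosses a saddle point 21.5 kcal/mol above the start. The start is one located arrangement of the partners, in one conformer, which need not be the lowest. For the barrier the guess came to 10.0 kcal/mol, 11.5 kcal/mol too low. The step ends 2.9 kcal/mol above its start, and the end minimum faces a return barrier of 18.6 kcal/mol. The guess for end minus start, 4.0 kcal/mol, came out 1.1 kcal/mol too high.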